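`C[C:3]12CN[CH:2]1[N:9]=[CH:8]2`

Four atoms carry all the change: C2, C3, C8 and N9. At the saddle point they form the ring of reacting atoms. I start from `C[C:3]12CN[CH:2]1[N:9]=[CH:8]2` and read the bonds. C3 holds the methyl group. C3 is joined to C2 and to C8. C8 is double-bonded to N9, and N9 is joined to C2. C2 also carries the ring nitrogen that bears a hydrogen, and a methylene group links that nitrogen back to C3.

Now the product, `C[C:3]1=[CH:8][N:9]=[CH:2]NC1`. C3-C2 breaks. C3-C8 rises to a double bond. C8-N9 drops to a single bond. C2-N9 rises to a double bond. So one single bond is lost and the double bond gives way to two new ones among the four atoms. The two small fused rings of the reactant become one six-membered ring. I commit to that: one step, four bonds changing.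

What does the climb cost? I need a convention, and here it is: the level is B3LYP-D3(BJ)/def2-SVP in the gas phase and the energies are given in electronic energy, unless something else is named; a barrier is counted from the minimum at the reactant end of the path. The calculation gives a 21.3 kcal/mol barrier in electronic energy above the minimum at the reactant end of the path at B3LYP-D3(BJ)/def2-SVP in the gas phase. At the other end of the path it gives a reaction energy in electronic energy between the minima at the two ends of the path at B3LYP-D3(BJ)/def2-SVP in the gas phase that comes to -51.7 kcal/mol.

How much does the number move when the level changes? I take the levels one after another. What does the dispersion term do here? At B3LYP-D3(BJ)/def2-SVP, in electronic energy, the D3(BJ) dispersion term moves the barrier, counted from the minimum at the reactant end of the path, by 0.1 kcal/mol, which counts as about the same. With that term removed, the calculation gives a 21.3 kcal/mol barrier in electronic energy above the minimum at the reactant end of the path at B3LYP/def2-SVP//B3LYP-D3(BJ)/def2-SVP in the gas phase. Its companion is a reaction energy in electronic energy between the minima at the two ends of the path at B3LYP/def2-SVP//B3LYP-D3(BJ)/def2-SVP in the gas phase that comes to -51.4 kcal/mol.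

Next level. The single points there yield a 24.6 kcal/mol barrier in electronic energy above the minimum at the reactant end of the path at M06-2X/def2-TZVP//B3LYP-D3(BJ)/def2-SVP in the gas phase. As for the shift, set against B3LYP-D3(BJ)/def2-SVP, M06-2X/def2-TZVP//B3LYP-D3(BJ)/def2-SVP raises the barrier, counted from the minimum at the reactant end of the path, by 3.3 kcal/mol, both in electronic energy in the gas phase. The calculation also gives a reaction energy in electronic energy between the minima at the two ends of the path at M06-2X/def2-TZVP//B3LYP-D3(BJ)/def2-SVP in the gas phase that comes to -47.0 kcal/mol.

One level remains. For the two ends of the path it yields a reaction energy in electronic energy between the minima at the two ends of the path at ωB97M-V/def2-TZVP//B3LYP-D3(BJ)/def2-SVP in the gas phase that comes to -43.5 kcal/mol. For the climb the calculation gives a 25.3 kcal/mol barrier in electronic energy above the minimum at the reactant end of the path at ωB97M-V/def2-TZVP//B3LYP-D3(BJ)/def2-SVP in the gas phase. As for the shift, set against B3LYP-D3(BJ)/def2-SVP, ωB97M-V/def2-TZVP//B3LYP-D3(BJ)/def2-SVP raises the barrier, counted from the minimum at the reactant end of the path, by 4.0 kcal/mol, both in electronic energy in the gas phase.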